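`C[N:1]([C:7](C(F)F)=[O:9])[SiH:6](C)C`

Si6-O9 and Si6-N1 are the two bonds at issue in `C[N:1]([C:7](C(F)F)=[O:9])[SiH:6](C)C>>C/[N:1]=[C:7](\C(F)F)[O:9][SiH:6](C)C`. As drawn, from left to right, this step is a 1,3-shift of a silyl group from nitrogen to oxygen. The reactant is a silylated amide of difluoroacetic acid. N1 carries three partners: a methyl group, the acyl carbon C7 and the silicon Si6. Si6 bears two methyl groups and one hydrogen atom besides N1. C7 is double-bonded to O9 and also bears the difluoromethyl group, a carbon with one hydrogen and two fluorine atoms. The product is a silyl imidate, an isomer of the reactant. On the product side Si6-O9 is the new bond and Si6-N1 is gone. N1-C7 rises to a double bond, and C7-O9 drops to a single bond. N1 now has two partners, the methyl group and C7. O9, a terminal carbonyl oxygen in the reactant, now links C7 to Si6. The new double bond is drawn with a defined geometry: the methyl group on N1 stands cis to the difluoromethyl group on C7 and trans to O9. Neither molecule contains a ring, and neither carries a formal charge. Each reaction energy is taken between the reactant and the product, each at its lowest located minimum; the energies are electronic, in the gas phase; the two levels differ in how the energy is computed, not in the structures: the geometries are those of B3LYP-D3(BJ)/def2-SVP. This step's reaction energy reads 2.4 kcal/mol at M06-2X/def2-TZVP and 2.7 kcal/mol at ωB97M-V/def2-TZVP, a shift of +0.3 kcal/mol. In this class, with 198 steps counted, the same change of level shifts the reaction energy by +0.9 kcal/mol in the median, by +0.5 kcal/mol to +1.4 kcal/mol in eight of ten; this step is among those counted and lies under that span. On a further step of the class, the reaction energy at ωB97M-V/def2-TZVP is estimated as the one at M06-2X/def2-TZVP plus 0.9 kcal/mol, allowing 0.5 kcal/mol (how far that span reaches from its median); such a margin covers the move from one level to the other and says nothing of the error left at the second. For this step the rule yields 2.4 kcal/mol plus 0.9 kcal/mol, that is 3.3 kcal/mol; the value computed at ωB97M-V/def2-TZVP is 2.7 kcal/mol; the two values lie 0.6 kcal/mol apart, outside the margin.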